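In `N#CC[C:3](CC#N)=[S+:6][O-:2].C[C:1]#[C:8]C(F)F>>C[C:1]1=[C:8](C(F)F)[O:2][S:6][C:3]1(CC#N)CC#N` the bonds to be made are C3-C1 and O2-C8. The step drawn here, read from left to right, is a 1,3-dipolar cycloaddition of a sulfine (a thiocarbonyl oxide) to an alkyne.

What does the sulfine `N#CC[C:3](CC#N)=[S+:6][O-:2]` bring to these bonds? Its carbon, C3, carries two cyanomethyl groups and is joined to S6 by a double bond. S6 carries a formal positive charge. O2 is bonded to S6 alone and carries a formal negative charge. The chain C3, S6, O2 offers C3 and O2 as its two ends.

What does the alkyne `C[C:1]#[C:8]C(F)F` bring? A triple bond between C1 and C8, with a methyl group on C1 and a difluoromethyl group on C8.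

Which end meets which? As drawn, the carbon with the methyl group goes to the carbon with the two cyanomethyl groups, and the carbon with the difluoromethyl group goes to the oxygen.

What is new in the product `C[C:1]1=[C:8](C(F)F)[O:2][S:6][C:3]1(CC#N)CC#N`? It is a neutral ring of five atoms, O2, S6, C3, C1 and C8. C3-S6 drops to a single bond, and C1-C8 is now a double bond inside the ring. C3 now bears S6, C1 and both cyanomethyl groups, all by single bonds, while C8 bears O2 and the difluoromethyl group.

On geometries from B3LYP-D3(BJ)/def2-SVP throughout: electronic energies in the gas phase, with barriers from the complex of the two partners. From B3LYP-D3(BJ)/def2-SVP to B3LYP-D3(BJ)/def2-TZVP this step's barrier goes from 22.9 kcal/mol to 27.7 kcal/mol: by +4.8 kcal/mol. Its class, 50 steps computed alike, has a median of +4.8 kcal/mol for that change, with eight of ten from +3.8 kcal/mol to +5.7 kcal/mol: this step lies inside that span. Take the barrier at B3LYP-D3(BJ)/def2-SVP of a next step computed alike and add the median of its class; the barrier at B3LYP-D3(BJ)/def2-TZVP should lie within 1.0 kcal/mol of that: the sum lay that near in eight of ten or more of the steps counted. If nothing is added, this step's barrier at B3LYP-D3(BJ)/def2-SVP is 4.8 kcal/mol off the one at B3LYP-D3(BJ)/def2-TZVP; the class's median added gives a sum of 27.7 kcal/mol, 0.0 kcal/mol away: within the allowance. This step is one of the 50 steps counted.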